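`C[Si](C)(C)[C@@H:8]1[C:6](=O)[CH:5]=[C:1]1C1CC1`

Let us look at what hangs on the reacting carbons. The trimethylsilyl group sits on C8, which also keeps one hydrogen, the cyclopropyl group sits on C1, and C6 carries the carbonyl oxygen, with C5 holding one hydrogen between C6 and C1. Here is the whole step on the board: `C[Si](C)(C)[C@@H:8]1[C:6](=O)[CH:5]=[C:1]1C1CC1>>C[Si](C)(C)/[CH:8]=[C:1](\C1CC1)[CH:5]=[C:6]=O`. The left-hand molecule holds a four-membered ring. Going across to the right, C6-C8 breaks, C1-C8 rises to a double bond, C5-C1 drops to a single bond and C6-C5 rises to a double bond. On the right, C6 keeps its oxygen in a cumulated chain. As drawn, from left to right, this step is an electrocyclic ring opening of a cyclobutenone to a vinylketene.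

Now let us follow the forecaster for a moment. The forecaster reasoned that silicon on C8 should weaken the breaking bond. The forecaster thought that the cyclopropyl group on C1 should ease the saddle point slightly. The forecaster concluded that both groups should help the opening. For the end of the step, the forecaster reasoned that a ketene should lie above a ketone, and that the new diene conjugation and the silyl group should offset that cost. The forecaster concluded that the reaction should be marginally downhill.

We fix our convention now: barriers are counted from the reactant at its lowest located minimum; unless something else is named they are given in electronic energy, in the gas phase, at ωB97M-V/def2-TZVP//B3LYP-D3(BJ)/def2-SVP. For the height of the pass, the calculation gives a 27.5 kcal/mol barrier in electronic energy above the reactant at its lowest located minimum at ωB97M-V/def2-TZVP//B3LYP-D3(BJ)/def2-SVP in the gas phase. The blind forecast of 27.0 kcal/mol for the barrier in electronic energy above the reactant at its lowest located minimum at ωB97M-V/def2-TZVP//B3LYP-D3(BJ)/def2-SVP in the gas phase came out 0.5 kcal/mol too low, which counts as a hit.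

Let us walk through the kinds of energy for this one saddle point. Adding zero-point energy, we arrive at a 25.7 kcal/mol barrier in electronic energy with zero-point energy above the reactant at its lowest located minimum at ωB97M-V/def2-TZVP//B3LYP-D3(BJ)/def2-SVP in the gas phase. Enthalpy comes next, with a 25.8 kcal/mol barrier in enthalpy above the reactant at its lowest located minimum at ωB97M-V/def2-TZVP//B3LYP-D3(BJ)/def2-SVP in the gas phase. In free energy we write down a 24.8 kcal/mol barrier in free energy (harmonic, 1 atm) above the reactant at its lowest located minimum at ωB97M-V/def2-TZVP//B3LYP-D3(BJ)/def2-SVP in the gas phase. A separate treatment of the low modes brings us to a 25.4 kcal/mol barrier in free energy (low modes after Grimme, 1 atm) above the reactant at its lowest located minimum at ωB97M-V/def2-TZVP//B3LYP-D3(BJ)/def2-SVP in the gas phase. The standard state of a dissolved species is the reference concentration at which its free energy is quoted. On that footing we have a 24.8 kcal/mol barrier in free energy (harmonic, 1 M) above the reactant at its lowest located minimum at ωB97M-V/def2-TZVP//B3LYP-D3(BJ)/def2-SVP in the gas phase.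

Next we hold the structures still and swap the method. Keeping the structures of the saddle point and of the minima on both sides as B3LYP-D3(BJ)/def2-SVP gave them, the barrier in electronic energy above the reactant at its lowest located minimum in the gas phase is 25.1 kcal/mol at B3LYP-D3(BJ)/def2-SVP, 24.5 kcal/mol at B3LYP/6-31G(d), 23.0 kcal/mol at B3LYP-D3(BJ)/def2-TZVP, 26.0 kcal/mol at PBE0-D3(BJ)/def2-TZVP and 27.5 kcal/mol at ωB97M-V/def2-TZVP. Set against B3LYP-D3(BJ)/def2-SVP, B3LYP-D3(BJ)/def2-TZVP//B3LYP-D3(BJ)/def2-SVP lowers the barrier, counted from the reactant at its lowest located minimum, by 2.1 kcal/mol, both in electronic energy in the gas phase.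

Continuum solvent goes on the board last. Going from the gas phase to the SMD (solvation model based on density) continuum model of acetonitrile at B3LYP-D3(BJ)/def2-SVP, in electronic energy, raises the barrier, counted from the reactant at its lowest located minimum, by 1.9 kcal/mol.

Where does the step lead? The path ends with a reaction energy in electronic energy between the minima at the two ends of the path at ωB97M-V/def2-TZVP//B3LYP-D3(BJ)/def2-SVP in the gas phase that comes to 3.7 kcal/mol. The blind forecast of -2.0 kcal/mol for the reaction energy in electronic energy between the separate, relaxed molecules of the two sides at ωB97M-V/def2-TZVP//B3LYP-D3(BJ)/def2-SVP in the gas phase came out 4.9 kcal/mol too low.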